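`COCC[S:1]C.C[CH:8](C)[Cl:2]`

S1 carries a methyl group and a two-carbon chain that ends in a methoxy group. C8 carries two methyl groups, a hydrogen and Cl2. The reaction as drawn is `COCC[S:1]C.C[CH:8](C)[Cl:2]>>COCC[S@@+:1](C)[CH:8](C)C.[Cl-:2]`.

The step drawn here, read from left to right, is a bimolecular alkylation of a sulfide by an alkyl halide to a sulfonium salt.

Two bonds change: S1-C8 forms and C8-Cl2 breaks. To the right of the arrow S1 bears three carbon groups and a formal positive charge, and Cl2 stands alone as a chloride anion.

What should the structures alone lead one to expect? The forecaster reasoned that the charge-separated products would lie above the neutral complex of the partners. It reasoned that the transition state would then lie late. The forecaster expected a single transition state and no intermediate on the path. It expected C8-Cl2 to stretch ahead of S1-C8 because the solvent would stabilise the leaving chloride. The new sulfur-carbon bond should be long and weak at the saddle point. The forecaster argued that the two methyl groups on C8 would raise the barrier. Chloride should be only a moderate leaving group. The sulfur was thought to be an ordinary dialkyl sulfide nucleophile.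

The path comes next, as the calculation traces it. Energies are given in electronic energy at B3LYP-D3(BJ)/ma-def2-SVP (with p functions on hydrogen) in a conductor-like polarizable continuum model of acetonitrile, unless something else is named, and a barrier is counted from the complex of the two partners; the geometries were optimised in that medium too. By bond order is meant the Wiberg bond order in the IAO basis.

How many stages does the path run through? The blind forecast that the path would run in one stage holds: the path has a single stage.

Where does the transition state lie? The transition state lies at 46% of the stretch of the path in which the bonds change. The atoms to look at there are S1, C8 and Cl2. 46% into the stretch of the path in which the bonds change, the electronic energy at B3LYP-D3(BJ)/ma-def2-SVP (with p functions on hydrogen) in a conductor-like polarizable continuum model of acetonitrile stands at 18.1 kcal/mol above the complex of the two partners; S1-C8 is 2.67 Å long (bond order 0.28), C8-Cl2 is 2.56 Å long (0.33). The blind forecast that the transition state would be late does not hold: the two forming and breaking bonds have made 48% of their change in bond order at the transition state, on average: by that measure (under 40% early, over 60% late) it is central; where it lies on the way, in per cent of the stretch, is another measure.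

How high is the climb from the complex of the two partners? The calculation gives a 26.9 kcal/mol barrier in electronic energy above the complex of the two partners at ωB97M-V/def2-TZVP//B3LYP-D3(BJ)/ma-def2-SVP (with p functions on hydrogen) in a conductor-like polarizable continuum model of acetonitrile. Beside it stands an 18.1 kcal/mol barrier in electronic energy above the complex of the two partners at B3LYP-D3(BJ)/ma-def2-SVP (with p functions on hydrogen) in a conductor-like polarizable continuum model of acetonitrile. The blind forecast of 28.0 kcal/mol for the barrier in electronic energy above the complex of the two partners at B3LYP-D3(BJ)/ma-def2-SVP (with p functions on hydrogen) in a conductor-like polarizable continuum model of acetonitrile was 9.9 kcal/mol too high.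

Which of the two bonds, C8-Cl2 or S1-C8, moves sooner? At the transition state, S1-C8 is less advanced than C8-Cl2. C8-Cl2 reaches half of its change at 36% of the stretch of the path in which the bonds change, and S1-C8 reaches half of its change at 61% of that stretch. The blind forecast that C8-Cl2 would change before S1-C8 along the path has the numbers leaning in its favour: they put C8-Cl2 ahead, though not by enough on every measure for a firm call.

The bonds to read next are S1-C8 and C8-Cl2. 98% into the stretch of the path in which the bonds change, the electronic energy at B3LYP-D3(BJ)/ma-def2-SVP (with p functions on hydrogen) in a conductor-like polarizable continuum model of acetonitrile stands at 3.1 kcal/mol above the complex of the two partners; S1-C8 is 2.06 Å long (bond order 0.82), C8-Cl2 is 3.11 Å long (0.03). The point at 98% of that stretch is not the path's end: its energy stands 8.7 kcal/mol above the minimum at the product end of the path. The calculation finds a -5.6 kcal/mol reaction energy in electronic energy between the minima at the two ends of the path at B3LYP-D3(BJ)/ma-def2-SVP (with p functions on hydrogen) in a conductor-like polarizable continuum model of acetonitrile.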